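Let us start with what the drawing shows. In `CC(=O)[N-:1][N+:2](C)=[CH2:7]` the atom N1 carries the formal negative charge and sits next to an acetyl group; N2 carries the formal positive charge and a methyl group, and it is doubly bonded to the methylene carbon C7. In `N#C[CH:6]=[CH2:5]` the cyano group sits on C6, and C5 is the unsubstituted methylene end of the alkene.

Now we join them up. C7-C5 forms and N1-C6 forms, so a five-membered ring closes, giving `CC(=O)[N:1]1[N:2](C)[CH2:7][CH2:5][C@H:6]1C#N`. Within that ring C7-N2 drops to a single bond, and C5-C6 drops to a single bond as well. The cyano group ends up on the carbon next to the acylated nitrogen. The saddle point located for this step has the endo shape.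

What do we want to know? How high is the climb from the two molecules to that saddle point? And how does the number differ when the same structures are handed to another level?

We fix our convention before any energy goes on the board: the level is B3LYP-D3(BJ)/def2-SVP in the gas phase and the energies are given in electronic energy, unless something else is named; a barrier is counted from the separated molecules.

For the geometry's own level we write down a 1.6 kcal/mol barrier in electronic energy above the separated molecules at B3LYP-D3(BJ)/def2-SVP in the gas phase, and for the ring closure as a whole a -42.1 kcal/mol reaction energy in electronic energy between the separate, relaxed molecules of the two sides at B3LYP-D3(BJ)/def2-SVP in the gas phase.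

Next we hand the same structures to the second level on our board. The single points then yield a 10.6 kcal/mol barrier in electronic energy above the separated molecules at B3LYP/def2-SVP//B3LYP-D3(BJ)/def2-SVP in the gas phase. Put as a shift, at B3LYP-D3(BJ)/def2-SVP, in electronic energy, the D3(BJ) dispersion term lowers the barrier, counted from the separated molecules, by 9.0 kcal/mol. The accompanying value for the whole step is a -34.1 kcal/mol reaction energy in electronic energy between the separate, relaxed molecules of the two sides at B3LYP/def2-SVP//B3LYP-D3(BJ)/def2-SVP in the gas phase.

Finally we turn to the remaining level on our board, with its own basis set. Here the calculation finds an 8.3 kcal/mol barrier in electronic energy above the separated molecules at ωB97M-V/def2-TZVP//B3LYP-D3(BJ)/def2-SVP in the gas phase, alongside a -45.0 kcal/mol reaction energy in electronic energy between the separate, relaxed molecules of the two sides at ωB97M-V/def2-TZVP//B3LYP-D3(BJ)/def2-SVP in the gas phase. Against the geometry's own level, in electronic energy in the gas phase, the change from B3LYP-D3(BJ)/def2-SVP to ωB97M-V/def2-TZVP//B3LYP-D3(BJ)/def2-SVP raises the barrier, counted from the separated molecules, by 6.7 kcal/mol.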